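`C/[CH:10]=[CH:9]\OC(F)(F)F.N#Cc1ccc([C:4](=[O:6])[O:3][OH:2])cc1>>C[C@@H:10]1[C@H:9](OC(F)(F)F)[O:2]1.N#Cc1ccc([C:4]([OH:6])=[O:3])cc1`

`C/[CH:10]=[CH:9]\Cl.N#Cc1ccc([C:4](=[O:6])[O:3][OH:2])cc1>>C[C@H:10]1[C@@H:9](Cl)[O:2]1.N#Cc1ccc([C:4]([OH:6])=[O:3])cc1`

Taken from left to right as drawn, each of the two reactions is an epoxidation of an alkene by a peracid (the Prilezhaev reaction).

The single change between the two reactions is the group on C9: a trifluoromethoxy group in the trifluoromethoxy member, a chlorine atom in the chloro member. On the left-hand side of each reaction stand two molecules: an alkene, whose double bond joins C9 and C10, and a peracid, in which the carbonyl carbon C4 bears O6 as its double-bonded oxygen and is linked through O3 to O2, with the hydrogen H2 on O2. On the right-hand side stand two molecules as well: an epoxide, a three-membered ring of C9, C10 and O2, and a carboxylic acid, in which C4 carries O3 as its double-bonded oxygen and O6 as a hydroxyl oxygen bearing the former H2. Three bonds form, in both members the same: C10-O2, C9-O2 and H2-O6. Two bonds break: O2-H2 and O2-O3. C10-C9 drops to a single bond, O3-C4 rises to a double bond, and C4-O6 drops to a single bond. The varied group sits directly on an atom whose bonds change: on the left-hand side on C9 of the double bond, on the right-hand side on the ring atom C9, next to O2. In the trifluoromethoxy member an oxygen atom of the group is bonded to C9, and the three fluorine atoms stand on the carbon beyond that oxygen; in the chloro member the chlorine atom itself is bonded to C9.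

The four numbers rest on the structures optimised at B3LYP-D3(BJ)/def2-SVP; a reaction energy is, for both members, the difference between the separate, relaxed molecules of the two sides, left-hand side subtracted from right-hand side; the four reaction energies are electronic energies, computed for the gas phase; lower means more negative or less positive, and a lower member is named only where the two differ by more than 1.0 kcal/mol. The reaction energies at B3LYP-D3(BJ)/def2-SVP are -52.4 kcal/mol (the trifluoromethoxy member) and -50.4 kcal/mol (the chloro member): the trifluoromethoxy member is lower in reaction energy by 2.0 kcal/mol. For the reaction energy at ωB97M-V/def2-TZVP the calculation returns -54.6 kcal/mol for the trifluoromethoxy member and -52.2 kcal/mol for the chloro member: the trifluoromethoxy member is lower in reaction energy by 2.4 kcal/mol. On paper, the chloro member's reaction forwards and the trifluoromethoxy member's backwards add up to an exchange, whose energy is the chloro member's reaction energy less the trifluoromethoxy member's. The shifts from B3LYP-D3(BJ)/def2-SVP to ωB97M-V/def2-TZVP are -2.2 kcal/mol (the trifluoromethoxy member) and -1.8 kcal/mol (the chloro member); the difference was +2.0 kcal/mol and becomes +2.4 kcal/mol: a change of 0.4 kcal/mol. Within the class (756 counted pairs from 492 reactions), the median sizes are 1.8 kcal/mol for the shift of a reaction energy and 0.2 kcal/mol for the change of a difference; in eight pairs out of ten the change stays at 0.5 kcal/mol or less; a lower member is named at B3LYP-D3(BJ)/def2-SVP in 418 pairs; at ωB97M-V/def2-TZVP that member stays lower in 390, gives way in none, and the call is too close in 28; this pair is one of the pairs counted for the class. If a pair is a new one of this class, the difference at ωB97M-V/def2-TZVP can be put equal to the one at B3LYP-D3(BJ)/def2-SVP, a rule that is off by 0.5 kcal/mol or less eight times out of ten; the lower member stays the lower in 390 of 418 pairs that can be ranked; a difference changes by 0.2 kcal/mol in the median, a reaction energy on its own shifts by 1.8 kcal/mol: at least twice as much; what is measured is the change of level, not the error of either level. Carried over unchanged, this pair's difference would be off by 0.4 kcal/mol, within the 0.5 kcal/mol allowed; the ranking is the same both times: the trifluoromethoxy member lies lower at B3LYP-D3(BJ)/def2-SVP and at ωB97M-V/def2-TZVP.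

How often such an estimate holds was counted on some computed cases of the class; for further cases it may hold less often.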